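We have two bonds to make in `O=[N+]([O-])/[CH:1]=[CH:8]/[CH:3]=[CH2:7].N#C[C:4]#[CH:6]>>N#C[C:4]1=[CH:6][CH2:7][CH:3]=[CH:8][C@H:1]1[N+](=O)[O-]`: C7-C6 and C1-C4. As drawn, no bond has to break outright, yet the bonds already there have to change. Let us walk along the chain. The nitro group stands on C1, and C7 is a methylene end. C8-C1 drops to a single bond, C7-C3 drops to a single bond, and C3-C8 rises to a double bond. In the other molecule, C4 carries the cyano group, C6 carries a hydrogen, and C6-C4 goes from a triple bond to a double bond. Reading around the product, we pass C1, C8, C3, C7, C6 and C4, a six-membered ring with the nitro group and the cyano group on neighbouring carbons.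

As drawn, from left to right, this step is a Diels-Alder reaction with an alkyne as the dienophile.

At the saddle point the reacting atoms form a ring of six atoms. We optimise that saddle point and the minima on both sides at B3LYP-D3(BJ)/def2-SVP, and every other level we use is a single point on those geometries. Three questions stand open on the board. How high is the saddle point at each level? How much energy separates the two sides of the reaction? And how far does each barrier lie from the one at the level of the geometry?

Unless the sentence names something else, read every energy as electronic energy at B3LYP-D3(BJ)/def2-SVP in the gas phase and every barrier as measured from the separated molecules. Our starting number is a barrier of 15.6 kcal/mol above the separated molecules, in electronic energy at B3LYP-D3(BJ)/def2-SVP in the gas phase. Next on the board stands a barrier of 14.1 kcal/mol above the separated molecules, in electronic energy at PBE0-D3(BJ)/def2-SVP//B3LYP-D3(BJ)/def2-SVP in the gas phase. Beside it we write a barrier of 16.2 kcal/mol above the separated molecules, in electronic energy at PBE0-D3(BJ)/def2-TZVP//B3LYP-D3(BJ)/def2-SVP in the gas phase. The last entry is a barrier of 20.7 kcal/mol above the separated molecules, in electronic energy at M06-2X/6-311+G(d,p)//B3LYP-D3(BJ)/def2-SVP in the gas phase.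

Now the two ends of the path, level by level. The calculation arrives at a reaction energy of -64.5 kcal/mol between the separate, relaxed molecules of the two sides, in electronic energy at B3LYP-D3(BJ)/def2-SVP in the gas phase. Next stands a reaction energy of -74.9 kcal/mol between the separate, relaxed molecules of the two sides, in electronic energy at PBE0-D3(BJ)/def2-SVP//B3LYP-D3(BJ)/def2-SVP in the gas phase. Beside it comes a reaction energy of -68.8 kcal/mol between the separate, relaxed molecules of the two sides, in electronic energy at PBE0-D3(BJ)/def2-TZVP//B3LYP-D3(BJ)/def2-SVP in the gas phase. The last entry on this line is a reaction energy of -63.5 kcal/mol between the separate, relaxed molecules of the two sides, in electronic energy at M06-2X/6-311+G(d,p)//B3LYP-D3(BJ)/def2-SVP in the gas phase.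

We now hold each barrier against the level of the geometry, in the same sequence. For the first of them, from B3LYP-D3(BJ)/def2-SVP to PBE0-D3(BJ)/def2-SVP//B3LYP-D3(BJ)/def2-SVP the barrier, counted from the separated molecules, falls by 1.5 kcal/mol; both barriers are in electronic energy in the gas phase. For the second, from B3LYP-D3(BJ)/def2-SVP to PBE0-D3(BJ)/def2-TZVP//B3LYP-D3(BJ)/def2-SVP the barrier, counted from the separated molecules, moves by 0.6 kcal/mol: the two values count as about the same; both barriers are in electronic energy in the gas phase. And for the third, from B3LYP-D3(BJ)/def2-SVP to M06-2X/6-311+G(d,p)//B3LYP-D3(BJ)/def2-SVP the barrier, counted from the separated molecules, rises by 5.1 kcal/mol; both barriers are in electronic energy in the gas phase.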